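The forecaster saw the structures, the bonds that change and what was asked, and it saw no number of the calculation. The reaction as drawn is `c1ccc(c2ccccc21)/C=N/[N:9]([CH2:6])C(=O)CCC(Nc1ccccc1Cl)=O.O(C)C([CH:7]=[CH2:2])=O>>C(=N\[N:9](C(=O)CCC(=O)Nc1c(cccc1)Cl)[CH2:6][CH2:2][CH:7]C(=O)OC)/c1c2c(cccc2)ccc1`.

In kind, the step is an attack of a carbon radical on an alkene bearing an acceptor group.

What can be read off the drawing? In the substrate, C6 bears the radical and is bonded to N9. N9 also carries an acyl group and a second nitrogen, which is double-bonded to a carbon on a naphthalene ring. In the methyl acrylate, C2 is the terminal carbon of the double bond C2-C7, and C7 carries the ester group. The new bond C6-C2 forms and C2-C7 turns into a single bond. In the product the radical centre is C7.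

How long should the forming bond be at the transition state? The forecaster reasoned that the radical at C6 would stay moderately nucleophilic. It thought that polar charge transfer into the acrylate should help the transition state. It also reasoned that the step would release energy, since a carbon-carbon sigma bond would replace a pi bond and the product radical would be stabilised. It expected an early transition state with a long forming bond, perhaps slightly stretched by the polar match.

How high should the barrier be? The forecaster assumed that the naphthyl and chloroanilide groups would hold the acrylate in contact before reaction. It expected part of that stabilisation to be lost at the transition state, which would add to the intrinsic electronic barrier. It thought that lost nitrogen-to-radical delocalisation should add slightly too, as C6 pyramidalised.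

A neural network potential named OrbMol v2 provided the structures and energies. Energies are gas-phase electronic energy, counted from the partners' complex.

What of the forming bond? The computation returns C6-C2 at 2.26 Å in the transition state. The guess of 2.29 Å for C6-C2 was 0.03 Å too long. The finished bond has a C6-C2 length of 1.54 Å at the path's product end.

What of the alkene bond? Its three pictures show C2-C7 measuring 1.32 Å at the reactant end of the path, C2-C7 at 1.35 Å at the saddle point and C2-C7 at 1.48 Å at the path's end.

And the bond from the radical carbon to nitrogen? The computed structures have N9-C6 of length 1.37 Å at the reactant end of the path, N9-C6 at 1.38 Å in the transition structure and N9-C6 at 1.45 Å at the path's end.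

Now the energies. Overall this step has a reaction energy of -19.0 kcal/mol, between the path's two minima.

How high is the climb? The calculation gives a 10.0 kcal/mol barrier. The blind forecast of 7.5 kcal/mol for the barrier came out 2.5 kcal/mol too low. The start is one located arrangement of the partners, in one conformer, which need not be the lowest. The potential was trained to match ωB97M-V/def2-TZVPD.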